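`COc1cccc(-[n:9]2[n:1][n:5][c:7](C)[n:3]2)c1`

Notes to self on the tetrazole step. N9 bears a methoxyphenyl ring, joined through one ring carbon, with the methoxy group meta to that carbon. C7 bears a methyl group. N1, N5 and N3 are bare ring nitrogens. The step with its labels is `COc1cccc(-[n:9]2[n:1][n:5][c:7](C)[n:3]2)c1>>COc1cccc([N-:9][N+:3]#[C:7]C)c1.[N:1]#[N:5]`. The step drawn here, read from left to right, is a loss of dinitrogen from a 2,5-disubstituted tetrazole to a nitrile imine.

The reactant `COc1cccc(-[n:9]2[n:1][n:5][c:7](C)[n:3]2)c1` is one molecule, and its five-membered ring holds four nitrogens and one carbon. Going round the ring, the atoms run N9, N1, N5, C7, N3 and back to N9. The two substituted ring atoms, N9 and C7, are not neighbours: on one side N3 stands between them, on the other side the pair N1 and N5. N3 is bonded to both of them. N1 is the ring neighbour of N9, and N5 is the ring neighbour of C7.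

Two ring bonds break: N9-N1 and C7-N5. These are the two bonds that tie the pair N1 and N5 to the rest of the ring. The methoxyphenyl ring and the methyl group take part in no bond change as drawn, and each stays on its own atom.

Two products stand on the right. One is dinitrogen, `[N:1]#[N:5]`, with N1-N5 drawn as a triple bond. The other is `C[C:7]#[N+:3][N-:9]c1cccc(OC)c1`, an open chain of N9, N3 and C7 in place of the tetrazole ring. In it C7-N3 is drawn as a triple bond, N3 bears a formal positive charge and N9 bears a formal negative charge.

The geometries come from B3LYP-D3(BJ)/def2-SVP; the barriers, electronic energies in the gas phase, count from the minimum at the reactant end of the path. The barrier of this step: 39.3 kcal/mol at B3LYP-D3(BJ)/def2-SVP; 46.8 kcal/mol at ωB97M-V/def2-TZVP; the move, +7.5 kcal/mol. That move has a median of +7.5 kcal/mol in its class (40 steps computed alike) and runs from +7.2 kcal/mol to +7.8 kcal/mol in eight of ten: this step lies inside that span. Add the class's median to a barrier at B3LYP-D3(BJ)/def2-SVP: in eight of ten or more of these steps the sum lay within 0.3 kcal/mol of the barrier at ωB97M-V/def2-TZVP; on a next step of the class allow for as much. For this step too the sum came within the allowance: 46.8 kcal/mol, 0.0 kcal/mol from its barrier at ωB97M-V/def2-TZVP.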